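We begin at the board with the drawing: `C/[CH:8]=[CH:7]\Cl.N#Cc1ccc([C:10](=[O:1])[O:6][OH:3])cc1>>C[C@H:8]1[C@@H:7](Cl)[O:3]1.N#Cc1ccc([C:10]([OH:1])=[O:6])cc1`. C8 carries a methyl group and C7 carries a chlorine, and these two carbons share the double bond. O3 bears H3 and is joined through O6 to C10. C10 holds O1 as its carbonyl oxygen and stands on a benzene ring with a cyano group para to it. Reading the two sides, we see that C8-O3 and C7-O3 form, O3-O6 and O3-H3 break, and H3-O1 forms.

As drawn, from left to right, this step is an epoxidation of an alkene by a peracid (the Prilezhaev reaction).

The forecaster reasoned that the alkene would act as the nucleophile and the peracid as the electrophile. It reasoned that the methyl group on C8 would help and that the chlorine on C7 would make the double bond a poorer nucleophile. The forecaster expected the two substituents to roughly cancel. It thought the para cyano group would make the peracid a more aggressive oxidant and lower the barrier somewhat. The forecaster concluded that the barrier should stand a little above that of an alkene with only a methyl group. The forecaster argued that the reaction energy should be dominated by trading the weak peroxide bond for a strong carbonyl-oxygen-hydrogen arrangement and two new carbon-oxygen bonds at the cost of the alkene pi bond. It expected the small ring to eat into this gain without reversing it.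

Now to the calculation: the level is ωB97M-V/def2-TZVP//B3LYP-D3(BJ)/def2-SVP in the gas phase, the energies are given in electronic energy and a barrier is counted from the separated molecules, unless something else is named. The saddle point stands at a 23.7 kcal/mol barrier at ωB97M-V/def2-TZVP//B3LYP-D3(BJ)/def2-SVP in the gas phase, in electronic energy, above the separated molecules. The blind forecast of 15.0 kcal/mol for the barrier in electronic energy above the separated molecules at ωB97M-V/def2-TZVP//B3LYP-D3(BJ)/def2-SVP in the gas phase came out 8.7 kcal/mol too low.

Let us go through the kinds of energy on the board. Zero-point energy is the vibrational energy that a molecule keeps even in its lowest vibrational state. With that term included we write a 23.6 kcal/mol barrier at ωB97M-V/def2-TZVP//B3LYP-D3(BJ)/def2-SVP in the gas phase, in electronic energy with zero-point energy, above the separated molecules. At B3LYP-D3(BJ)/def2-SVP in the gas phase, electronic energy with zero-point energy in place of electronic energy moves the barrier, counted from the separated molecules, by 0.1 kcal/mol: the two values count as about the same. Next on the board comes a 23.5 kcal/mol barrier at ωB97M-V/def2-TZVP//B3LYP-D3(BJ)/def2-SVP in the gas phase, in enthalpy, above the separated molecules. At B3LYP-D3(BJ)/def2-SVP in the gas phase, enthalpy in place of electronic energy moves the barrier, counted from the separated molecules, by 0.2 kcal/mol: the two values count as about the same. Turning to free energy, we write a 35.1 kcal/mol barrier at ωB97M-V/def2-TZVP//B3LYP-D3(BJ)/def2-SVP in the gas phase, in free energy (harmonic, 1 atm), above the separated molecules. At B3LYP-D3(BJ)/def2-SVP in the gas phase, free energy (harmonic, 1 atm) in place of electronic energy raises the barrier, counted from the separated molecules, by 11.4 kcal/mol. The treatment of the low modes brings us to a 36.6 kcal/mol barrier at ωB97M-V/def2-TZVP//B3LYP-D3(BJ)/def2-SVP in the gas phase, in free energy (low modes after Grimme, 1 atm), above the separated molecules. A change of standard state then gives a 34.7 kcal/mol barrier at ωB97M-V/def2-TZVP//B3LYP-D3(BJ)/def2-SVP in the gas phase, in free energy (low modes after Grimme, 1 M), above the separated molecules.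

We can also move the zero to the complex that the two partners form. There the board carries a 27.5 kcal/mol barrier at ωB97M-V/def2-TZVP//B3LYP-D3(BJ)/def2-SVP in the gas phase, in electronic energy, above the complex of the two partners. The free-energy counterpart from that zero is a 28.0 kcal/mol barrier at ωB97M-V/def2-TZVP//B3LYP-D3(BJ)/def2-SVP in the gas phase, in free energy (low modes after Grimme, 1 M), above the complex of the two partners.

Where does the step lead? The path ends with a reaction energy of -57.3 kcal/mol at ωB97M-V/def2-TZVP//B3LYP-D3(BJ)/def2-SVP in the gas phase, in electronic energy, between the minima at the two ends of the path. The same minima show a reaction energy of -56.8 kcal/mol at B3LYP-D3(BJ)/def2-SVP in the gas phase, in electronic energy, between the minima at the two ends of the path. The separated molecules show a reaction energy of -52.2 kcal/mol at ωB97M-V/def2-TZVP//B3LYP-D3(BJ)/def2-SVP in the gas phase, in electronic energy, between the separate, relaxed molecules of the two sides. The blind forecast of -55.0 kcal/mol for the reaction energy in electronic energy between the separate, relaxed molecules of the two sides at ωB97M-V/def2-TZVP//B3LYP-D3(BJ)/def2-SVP in the gas phase came out 2.8 kcal/mol too low.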